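Let us begin with what the forecaster could see and what it could not. It had the two structures, the bonds that change, the level, the medium and the questions to answer. It had no energy, no distance, no bond order and no charge from the calculation. Here is what it saw, written out on the board: `FC(F)(F)[C:6]#[N+:7][O-:5].C[C:4](C)=[CH:3]c1ccoc1>>C[C:4]1(C)[O:5][N:7]=[C:6](C(F)(F)F)[C@@H:3]1c1ccoc1`.

The step drawn here, read from left to right, is a 1,3-dipolar cycloaddition of a nitrile oxide to an alkene. Partner A is `[O-:5][N+:7]#[C:6]C(F)(F)F`, which bears O5, C6 and N7, and partner B is `C[C:4](C)=[CH:3]c1ccoc1`, which bears C3 and C4.

We can read a good deal off the drawing before anyone reasons about energies. In partner A, C6 carries the trifluoromethyl group and stands at one end of the chain C6, N7, O5, with a formal positive charge on N7 and a formal negative charge on O5. In partner B, a double bond joins C3 to C4; C4 carries two methyl groups, and C3 carries one hydrogen and the furan ring. Two bonds form, C6-C3 and O5-C4, and the product is a five-membered ring holding C3, C4, O5, N7 and C6. In that ring, C3-C4 drops to a single bond, and C6-N7 drops from a triple to a double bond.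

Now let us follow the forecaster from those structures. The forecaster reasoned that the trifluoromethyl group would pull electron density out of the dipole and make C6 strongly electrophilic. It reasoned that the methyl groups and the furan ring would make the alkene relatively electron-rich. The forecaster expected the two methyl groups on C4 to keep the oxygen away at the saddle point. The carbon-oxygen distance should therefore stay long, and the carbon-carbon distance should be the shorter of the pair. The forecaster judged that turning two pi bonds into two sigma bonds would release a great deal of energy, and that the transition state should accordingly sit early. It argued that the electronic match of the partners should hold the barrier down, and that the methyl groups and the lost complexation energy should push it back up somewhat.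

Let us open the calculation and take these questions one at a time. The path runs in one stage.

We start with the geometry of the saddle point. The optimised structure has a C6-C3 distance of 2.21 Å at the transition state. The forecast of 2.15 Å for C6-C3 is 0.06 Å shorter than the calculated value and counts as a hit. At the oxygen end we find an O5-C4 distance of 2.45 Å. The forecast of 2.45 Å for O5-C4 is exactly the calculated value and counts as a hit. For scale, we can write the finished ring beside these, with a C6-C3 distance of 1.51 Å at the product end of the path and an O5-C4 distance of 1.47 Å.

Distances are only one way of looking at this, so let us fix our second ruler: by bond order is meant the Wiberg bond order in the IAO basis, by charge the IAO charge, at B3LYP-D3(BJ)/def2-SVP. On that ruler the saddle point has C6-C3 with a bond order of 0.29 at the transition state and O5-C4 with a bond order of 0.18. Inside the partners we find C6-N7 with a bond order of 2.07, C3-C4 with a bond order of 1.52 and O5-N7 with a bond order of 1.44. Set against the whole path, C6-C3 has made 29% of its change in bond order, and O5-C4 has made 20% of its change in bond order. The two forming bonds have made 25% of their change in bond order on average.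

Where on the path, then, does this saddle point lie? The blind forecast that the transition state would be early holds: the saddle point is early.

What about electrons passing between the molecules? Here partner B has given up 0.14 e of charge at the transition state, and partner A has taken up 0.14 e of charge at the transition state.

Energies come next, so we need a convention on the board: unless something else is named, barriers are counted from the complex of the two partners and given in electronic energy, in the gas phase, at ωB97M-V/def2-TZVP//B3LYP-D3(BJ)/def2-SVP. What does it cost to bring each molecule into its saddle-point shape? Partner A asks for 19.4 kcal/mol of electronic energy to distort partner A into its transition-state shape at B3LYP-D3(BJ)/def2-SVP in the gas phase. Partner B asks for 5.3 kcal/mol of electronic energy to distort partner B into its transition-state shape at B3LYP-D3(BJ)/def2-SVP in the gas phase. Facing those costs we have an electronic interaction energy of -18.6 kcal/mol between the two distorted partners at the transition state at B3LYP-D3(BJ)/def2-SVP in the gas phase.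

For the step as a whole, the calculation arrives at a -51.2 kcal/mol reaction energy at ωB97M-V/def2-TZVP//B3LYP-D3(BJ)/def2-SVP in the gas phase, in electronic energy, between the minima at the two ends of the path.

What does a surrounding medium do to the climb? The barrier, counted from the separated molecules, rises by 1.7 kcal/mol on the way from the gas phase into the SMD (solvation model based on density) continuum model of toluene, at B3LYP-D3(BJ)/def2-SVP, in electronic energy. For the other solvent, the barrier, counted from the separated molecules, rises by 1.4 kcal/mol on the way from the gas phase into the SMD (solvation model based on density) continuum model of acetonitrile, at B3LYP-D3(BJ)/def2-SVP, in electronic energy.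

One question remains on the board: how high is the barrier? With the saddle point and the minima on both sides kept as optimised at B3LYP-D3(BJ)/def2-SVP, the barrier in electronic energy above the complex of the two partners in the gas phase comes to 14.9 kcal/mol at B3LYP-D3(BJ)/def2-SVP, 15.4 kcal/mol at B3LYP-D3(BJ)/def2-TZVP, 20.6 kcal/mol at M06-2X/def2-TZVP, 15.6 kcal/mol at PBE0-D3(BJ)/def2-TZVP and 18.1 kcal/mol at ωB97M-V/def2-TZVP. The blind forecast of 13.0 kcal/mol for the barrier in electronic energy above the complex of the two partners at ωB97M-V/def2-TZVP//B3LYP-D3(BJ)/def2-SVP in the gas phase lies 5.1 kcal/mol under the calculated value.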